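`C[C:4](=O)[OH:1].N[CH:3]=O`

What does this step do at its reacting atoms, and what barrier does it carry? The bonds change in a ring of four reacting atoms at the saddle point, C4, C3, H3 and O1, in the step `C[C:4](=O)[OH:1].N[CH:3]=O>>C[C:4](=O)[C:3](N)=O.[OH2:1]`. In this step, as in every member of its class, a carbon-carbon bond forms, a hydrogen-oxygen bond forms, a carbon-hydrogen bond breaks and a carbon-oxygen bond breaks; the members are steps that start from two molecules, all from a public data set and recomputed here. The class takes in which changing bonds share an atom and leaves out all else in a structure; in size the members go up to 10 non-hydrogen atoms.

Acetic acid, `C[C:4](=O)[OH:1]`, has its carboxyl carbon at C4, which bears a methyl group, a doubly bonded oxygen and the hydroxyl oxygen O1. Formamide, `N[CH:3]=O`, has its carbonyl carbon at C3, which bears an amino group, a doubly bonded oxygen and the hydrogen H3. Both molecules are neutral as drawn. C4-O1 breaks, and C4 gives up its hydroxyl group; C3-H3 breaks, and C3 gives up its hydrogen. O1-H3 forms between the two atoms set free, and C4-C3 forms between the two carbons that have each lost a partner. The new bond links two carbonyl groups in `C[C:4](=O)[C:3](N)=O`: C4 now bears the methyl group, its oxygen and C3, and C3 bears the amino group, its oxygen and C4. O1 now bears two hydrogens, the former H3 being one of them, in the second product, `[OH2:1]`.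

In this class two molecules meet at the saddle point; its barriers here are measured from the separated molecules, at B3LYP-D3(BJ)/def2-SVP, gas phase, on that level's own geometries and harmonic frequencies. Zero-point energy is what a molecule's vibrations keep at absolute zero; a barrier takes in its change from starting point to saddle point. This step's barrier is 67.6 kcal/mol in electronic energy and 65.1 kcal/mol with zero-point energy: a correction of -2.5 kcal/mol. 71 steps of the class are counted: their median correction is -3.0 kcal/mol, and four of five run from -4.0 kcal/mol to -2.1 kcal/mol; this step's correction lies inside that range. A margin of 1.0 kcal/mol around the electronic barrier less 3.0 kcal/mol took in at least four in five of these steps: keep it for a further step. For this step the median correction gives 64.6 kcal/mol, the computed barrier 65.1 kcal/mol: a gap of 0.5 kcal/mol, inside the margin.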